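Take the structures as drawn and read the groups off them: `COc1ccc(-[c:9]2[n:1][n:4][n:7](C)[n:2]2)o1>>COc1ccc([C:9]#[N+:2][N-:7]C)o1.[N:1]#[N:4]`. What sits on the reacting atoms? C9 carries a furan ring, attached through the furan carbon next to the ring oxygen, and the other carbon next to that oxygen bears a methoxy group. N7 carries a methyl group. N1, N4 and N2 carry no substituent at all. So the two substituents of the five-membered ring stand on C9 and N7, and those two atoms are not bonded to each other: N2 lies between them on one side, N1 and N4 on the other.

As drawn, from left to right, this step is a loss of dinitrogen from a 2,5-disubstituted tetrazole to a nitrile imine.

Now, what happens at those atoms? You start from one molecule, `COc1ccc(-[c:9]2[n:1][n:4][n:7](C)[n:2]2)o1`, whose reacting ring holds five atoms, C9, N1, N4, N7 and N2: one carbon and four nitrogens. Follow the labels into the products. N1 and N4 leave as dinitrogen, `[N:1]#[N:4]`, so each of them has to give up its link to the rest of the ring. C9-N1 breaks, and N7-N4 breaks. That makes two bonds broken. How many new connections appear? None: every pair of atoms bonded in the products is already bonded in the reactant.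

What remains is the open chain `C[N-:7][N+:2]#[C:9]c1ccc(OC)o1`, with C9, N2 and N7 in a row. Count the neighbours of C9: in the reactant the furan ring, N1 and N2; in the product the furan ring and N2. Count those of N7: in the reactant the methyl group, N4 and N2; in the product the methyl group and N2. The furan ring stays on C9, and the methyl group stays on N7. In this product C9-N2 is drawn as a triple bond, N2 has a formal positive charge and N7 a formal negative charge. N4-N1 is drawn as the triple bond of dinitrogen.

So you have two breaking bonds in one step, on either side of the pair N1 and N4. How far have those two bonds come at the saddle point, and where does this step stand among its like?

At B3LYP-D3(BJ)/def2-SVP in the gas phase: electronic energies, counted from the minimum at the reactant end of the path; a bond's progress is the share made of its change in Wiberg bond order between the path's two ends. 42.6 kcal/mol up to the saddle point, +20.2 kcal/mol from end to end of the path. At the saddle point C9-N1 measures 1.80 Å (bond order 0.55) and N7-N4 measures 2.05 Å (bond order 0.40). At the saddle point the two breaking bonds have come 64% of their way on the mean; its class, 278 steps computed alike, has a median of 68%, with eight of ten from 67% to 71%: this step lies under the lower end of that span. Of these steps the half with a reaction energy of +19.6 kcal/mol or under has its saddle points at a median of 68%, the other half at 68%: within a point of each other: in this class the two halves do not part; this step is of the more uphill half. Its class beside two others computed alike, in the order of their median reaction energies; each gives that median and the median of how far the bonds have come at the saddle points: a transfer of two hydrogens from a dihydroarene to an alkene, drawn as one step, 33 steps: -39.0 kcal/mol, 40%; an uncatalysed four-centre hydrosilylation of an imine, 47 steps: -28.6 kcal/mol, 46%; this step's class, 278 steps: +19.6 kcal/mol, 68%. On a next step of this step's class allow for 3 points to either side of the class's median: eight of ten or more of its steps lie within that.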